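Let us begin with what the forecaster could see, and what not. It had the two drawn molecules, the product, the list of bonds that change, and the method; it had none of the computed numbers. On the board, partner A is `[N-:7]=[N+:3]=[N:4]c1ccc(C(F)(F)F)cc1`, which bears N3, N4 and N7, and partner B is `C[C:5]#[C:9]CC`, which bears C5 and C9. The three nitrogens stand in a row, with N4 attached to the ring that carries the trifluoromethyl group and N7 at the open end. In the alkyne, C5 bears a methyl group and C9 an ethyl group. N4-C5 forms and N7-C9 forms, so a five-membered ring closes and we arrive at `CCc1nnn(-c2ccc(C(F)(F)F)cc2)c1C`.

Now the reasoning from the structures alone. The forecaster reasoned that the trifluoromethyl group should pull the orbitals of the azide down. It thought that a plain dialkyl alkyne would offer no matching counterpart, so the frontier gap should stay wide and the barrier should stay high. The forecaster judged the two alkyne carbons to be almost equivalent, so it expected both new bonds to have similar lengths at the saddle point. It mistook the terminal nitrogen for the more nucleophilic end, which in an azide is the substituted nitrogen, and reasoned from this that N7-C9 should be the slightly shorter of the two. The forecaster argued that the reaction should release much energy, since a triple bond would be traded for two single bonds within a new ring. It concluded that the transition state should be early, with forming bonds expected to be still long and with little bending expected in either molecule.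

We turn to the calculation, geometry to start with. The reacting atoms form a ring of five atoms at the saddle point, and the path has a single stage. On the side of the substituted nitrogen, the optimised structure has an N4-C5 distance of 2.33 Å at the transition state. The forecast of 2.25 Å for N4-C5 was 0.08 Å too short, which counts as a hit. At the open end of the azide we find an N7-C9 distance of 2.07 Å. For this second contact, the forecast of 2.20 Å for N7-C9 was 0.13 Å too long, which counts as a hit.

Next we ask how far the bonding has come; a word on terms: by bond order is meant the Wiberg bond order in the IAO basis, by charge the IAO charge, at B3LYP-D3(BJ)/def2-SVP. The saddle point shows a bond order of 0.22 for N4-C5 at the transition state and a bond order of 0.34 for N7-C9. In terms of progress, the two forming bonds have made 22% of their change in bond order on average. As to where the saddle point lies along the path, the blind forecast that the transition state would be early holds: the saddle point is early.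

What remains is the height of the climb, and we need our convention on the board: barriers are counted from the separated molecules; unless something else is named they are given in electronic energy, in the gas phase, at ωB97M-V/def2-TZVP//B3LYP-D3(BJ)/def2-SVP. At the level of the geometry we get a barrier in electronic energy above the separated molecules at B3LYP-D3(BJ)/def2-SVP in the gas phase that comes to 14.3 kcal/mol, and it splits into parts: the 20.1 kcal/mol of electronic energy to distort partner A, the 9.7 kcal/mol of electronic energy to distort partner B and the electronic interaction energy of -15.5 kcal/mol between them add up to the barrier of 14.3 kcal/mol in electronic energy above the separated molecules at B3LYP-D3(BJ)/def2-SVP in the gas phase. The refined energies yield a barrier in electronic energy above the separated molecules at ωB97M-V/def2-TZVP//B3LYP-D3(BJ)/def2-SVP in the gas phase that comes to 20.3 kcal/mol. The blind forecast of 26.0 kcal/mol for the barrier in electronic energy above the separated molecules at ωB97M-V/def2-TZVP//B3LYP-D3(BJ)/def2-SVP in the gas phase was 5.7 kcal/mol too high.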